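In `CO[C:9]1=[CH:6][C@H:3](c2ccccc2)[N:8]=[N:7][CH2:4]1>>CO[C:9](/[CH:6]=[CH:3]\c1ccccc1)=[CH2:4].[N:8]#[N:7]`, the drawing places a phenyl group and one hydrogen on the reacting carbon C3, and a methoxy group on C9, which stands next to the second reacting carbon, the methylene carbon C4.

As drawn, from left to right, this step is a retro-Diels-Alder loss of dinitrogen from a 3,6-dihydropyridazine to a diene.

The reactant is a single neutral molecule, a six-membered ring of four carbons and two nitrogens. N7 and N8 are doubly bonded to each other, and each of them ties the ring to one carbon: N8 to C3 and N7 to C4. The ring's carbon-carbon double bond lies between C6 and C9. On the product side stand two molecules. One is an open chain of four carbons, running C4, C9, C6, C3, with the phenyl group at its C3 end and the methoxy group on the inner carbon C9. The other is dinitrogen, made up of N7 and N8. Two bonds break, C3-N8 and C4-N7, and the drawing has no bond between atoms that were apart in the reactant. C3-C6 rises to a double bond, and C9-C4 rises to a double bond. C6-C9 drops to a single bond. N7-N8 rises to a triple bond. C3 is a stereocentre in the reactant and a doubly bonded carbon in the diene, where the phenyl group and C9 are drawn cis across C3-C6.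

A single level serves throughout, B3LYP-D3(BJ)/def2-SVP in the gas phase, for geometries and harmonic frequencies too; for both reaction energies the reactant side's energy is taken off the product side's: a difference between the separate, relaxed molecules of the two sides; the class is one in which one molecule becomes two. This step's reaction energy is -32.0 kcal/mol in electronic energy and -35.9 kcal/mol with zero-point energy: a correction of -3.9 kcal/mol. The correction is a change in zero-point energy, the energy that every vibration keeps even at absolute zero: where one molecule splits, some of its vibrations turn into translation and rotation of the two parts, which takes from the product side's zero-point energy. Class aside, over 8,144 computed steps in which one molecule becomes two, none larger than 24 non-hydrogen atoms, the median correction is -3.8 kcal/mol, four in five from -5.0 kcal/mol to -2.4 kcal/mol; for a step whose class is not counted, that gives: electronic reaction energy less 3.8 kcal/mol, margin 1.4 kcal/mol. For the 345 steps counted in this class alone the correction has a median of -4.0 kcal/mol and spans -4.3 kcal/mol to -3.7 kcal/mol in four cases of five; this step lies inside that range. With the class known, take 4.0 kcal/mol off a further step's electronic reaction energy to get the one with zero-point energy, with a margin of 0.3 kcal/mol, as far as that range reaches from the median; the margins told here describe the correction's spread, not the reaction energy's accuracy. Worked on this step, the rule by the count of molecules gives -35.8 kcal/mol; computed: -35.9 kcal/mol; 0.1 kcal/mol apart, inside the count's margin of 1.4 kcal/mol. The class's rule yields -32.0 kcal/mol less 4.0 kcal/mol, that is -36.0 kcal/mol, and leaves 0.1 kcal/mol to the computed -35.9 kcal/mol: inside the class's margin of 0.3 kcal/mol; of the two rules neither lands nearer.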